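`C=[C:2]([C:3]#N)[C:6](=O)[N:1](C)C`

Between reactant and products, N1-C3 forms while C2-C3 and N1-C6 break. In the reactant `C=[C:2]([C:3]#N)[C:6](=O)[N:1](C)C`, C2 is the substituted carbon of a terminal alkene: it bears the cyano carbon C3 and the carbonyl carbon C6. The amide nitrogen N1, with its two methyl groups, is bonded to C6. On the product side stand two molecules. In `C[N:1](C)[C:3]#N` the cyano group sits on N1, and in `C=[C:2]=[C:6]=O` C2 and C6 are joined by a double bond within a chain of cumulated double bonds. The cyano group thus exchanges C2 for N1 as its partner, and N1 exchanges C6 for C3. The four reacting atoms N1, C3, C2 and C6 form a ring of four atoms at the transition state. Three questions arise from the drawing. What are the distances across the three changing bonds at the saddle point? What share of its change in bond order has each bond made there? Which side does the saddle point look like?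

The energies are electronic energies at B3LYP-D3/TZVP in the gas phase, each side as the set optimised it, each molecule on its own: the energies and the saddle point come from the RGD1 data set, which assigned the saddle point to this reaction with a trained classifier and reports no path followed from it at a DFT level. Ours are the bond orders (Wiberg, IAO basis) and the IAO charges, at B3LYP-D3(BJ)/def2-SVP on the set's geometries.

The optimised saddle point has 1.45 Å for N1-C3 and 2.03 Å for C2-C3 and 1.75 Å for N1-C6 at the transition state. On the bond orders of the new bond and the cyano bond to C2: N1-C3 has made 76% of its change in bond order, and C2-C3 has made 69% of its change in bond order. For the amide bond, N1-C6 has made 54% of its change in bond order. The two breaking bonds can be set side by side: the bond order of N1-C6 at the transition state, 0.55, is larger than that of C2-C3, 0.34. The fourth side of the ring shows a C6-C2 bond order of 1.36 at the transition state. Over all three, the three forming and breaking bonds have made 66% of their change in bond order on average. On the position of the saddle point, the transition state is late. How high is the climb? The calculation finds an 83.9 kcal/mol barrier above the reactant. The comparison of the two sides comes out as a reaction energy of 56.1 kcal/mol. For the back reaction there remains a 27.8 kcal/mol reverse barrier above the separate products.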